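Question: for the loss of dihydrogen from `CNC(=O)CO` to give `CNC(=O)C=O` and `[H][H]`, what did a forecast made from the structures alone say about the transition state and the barrier, and what does the calculation give?

The forecaster could see the drawn structures, the list of bonds that change, the level and the medium. It could see no energy, no length and no bond order from the calculation. The labelled reaction is `CNC(=O)[CH2:9][OH:7]>>CNC(=O)[CH:9]=[O:7].[H][H]`. As drawn, C9 carries the hydrogen H9 and the hydroxyl oxygen O7, O7 carries H7, and the amide carbonyl is attached to C9. C9-H9 breaks, O7-H7 breaks, H9-H7 forms, and the reacting atoms make a ring of four at the transition state.

The forecaster reasoned that a four-centre loss of dihydrogen should be costly, since both donor bonds would have to stretch while the two hydrogens come together with poor overlap in the small ring. It thought that the neighbouring amide carbonyl should steady the transition state somewhat through delocalisation into the partly double carbon-oxygen bond. The forecaster argued that the amide would also help H9 move as a hydride toward the protic H7 (mistakenly, since the amide carbonyl withdraws electrons from C9, which works against hydride loss), and it expected a barrier somewhat under that of a simple alcohol. On geometry, the forecaster pictured C9-H9 as strongly stretched at the saddle point, and it expected O7-H7 to be stretched by a smaller amount. The forecaster judged the position of the transition state to be central.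

Now the calculation, geometry to begin with. At the start the calculation gives C9-H9 measuring 1.10 Å at the reactant end of the path and O7-H7 measuring 0.97 Å. The saddle point shows H9-H7 at 1.00 Å and C9-H9 at 1.43 Å and O7-H7 at 1.42 Å at the transition state. A word on terms: by bond order is meant the Wiberg bond order in the IAO basis, by charge the IAO charge, at B3LYP-D3(BJ)/def2-SVP. By that count, the bond order of O7-H7 at the transition state, 0.15, is smaller than that of C9-H9, 0.40. The new bond is described by an H9-H7 bond order of 0.26 at the transition state, and on average the three forming and breaking bonds stand at 55% of their change in bond order. As for the course of the reaction, the path has a single stage.

The energies need a convention: what follows is electronic energy at ωB97M-V/def2-TZVP on geometries from B3LYP-D3(BJ)/def2-SVP in the gas phase wherever nothing else is named, with each barrier counted from the minimum at the reactant end of the path. The calculation gives a barrier of 91.7 kcal/mol in electronic energy above the minimum at the reactant end of the path at ωB97M-V/def2-TZVP//B3LYP-D3(BJ)/def2-SVP in the gas phase. Across the functionals, the same saddle point gives a barrier in electronic energy above the minimum at the reactant end of the path in the gas phase of 89.7 kcal/mol at B3LYP-D3(BJ)/def2-SVP, 93.2 kcal/mol at M06-2X/def2-TZVP and 91.7 kcal/mol at ωB97M-V/def2-TZVP.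

The verdicts go item by item. On the carbon-hydrogen length: the blind forecast of 1.45 Å for C9-H9 at the transition state came out 0.02 Å too long, which counts as a hit. On the oxygen-hydrogen length: the forecast of 1.25 Å for O7-H7 came out 0.17 Å too short. On the position of the saddle point: the blind forecast that the transition state would be central holds: this is a central transition state. On the height of the barrier: the blind forecast of 78.0 kcal/mol for the barrier in electronic energy above the minimum at the reactant end of the path at ωB97M-V/def2-TZVP//B3LYP-D3(BJ)/def2-SVP in the gas phase came out 13.7 kcal/mol too low.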